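`CC(=O)[C:4]#[N+:5][O-:2].C/[N:8]=[CH:6]/CCC#N`

Two bonds have to be made and none has to be broken: C4-N8 and O2-C6 form in the step `CC(=O)[C:4]#[N+:5][O-:2].C/[N:8]=[CH:6]/CCC#N>>CC(=O)[C:4]1=[N:5][O:2][C@H:6](CCC#N)[N:8]1C`. The step drawn here, read from left to right, is a 1,3-dipolar cycloaddition of a nitrile oxide to an imine. The nitrile oxide `CC(=O)[C:4]#[N+:5][O-:2]` has C4 triple-bonded to N5, with O2 on N5 and an acetyl group on C4. The imine `C/[N:8]=[CH:6]/CCC#N` has N8 double-bonded to C6, with a methyl group on N8, and C6 carries one hydrogen and a chain of two methylene groups that ends in a cyano group. The product `CC(=O)[C:4]1=[N:5][O:2][C@H:6](CCC#N)[N:8]1C` holds a ring of five atoms, running C4, N5, O2, C6, N8. As drawn in that ring, C4-N5 drops to a double bond and N8-C6 drops to a single bond. C6 now bears four different substituents: the hydrogen, the chain, O2 and N8. The drawn structures name the atoms that join, and the questions that remain concern the path between the two ends.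

Where on the path does the transition state lie? The transition state lies at 25% of the stretch of the path in which the bonds change. Its height and the state of the bonds there need a convention. What follows is electronic energy at B3LYP-D3(BJ)/def2-SVP in the gas phase wherever nothing else is named, with each barrier counted from the complex of the two partners. By bond order is meant the Wiberg bond order in the IAO basis, by charge the IAO charge. How high is the transition state? The calculation finds a barrier of 16.2 kcal/mol in electronic energy above the complex of the two partners at B3LYP-D3(BJ)/def2-SVP in the gas phase. Beside it stands a barrier of 18.9 kcal/mol in electronic energy above the complex of the two partners at ωB97M-V/def2-TZVP//B3LYP-D3(BJ)/def2-SVP in the gas phase. At the transition state, the reacting atoms form a ring of five atoms. Which of the two new bonds, C4-N8 or O2-C6, has come further there? C4-N8 is further along than O2-C6 at the transition state. How far have the bond changes come on average? Judged by how far the bond changes have come at the transition state, 23% on average (under 40% early, over 60% late), the transition state is early; the per cent of the stretch says where it lies on the way, which is another measure.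

Do C4-N8 and O2-C6 change together or one after the other? Along the path O2-C6 lags behind C4-N8. At what points of the stretch is each of them half changed? C4-N8 is half changed at 34% of the stretch of the path in which the bonds change, and O2-C6 is half changed at 72% of that stretch. The lengths and bond orders of C4-N8 and O2-C6 are read next. 51% into the stretch of the path in which the bonds change, the electronic energy at B3LYP-D3(BJ)/def2-SVP in the gas phase stands at 1.7 kcal/mol above the complex of the two partners; C4-N8 is 1.54 Å long (bond order 0.89), O2-C6 is 2.32 Å long (0.31). C4-N8 and O2-C6 then come up once more. 99% into that stretch the energy stands at -19.7 kcal/mol; C4-N8 is 1.43 Å long (bond order 1.02), O2-C6 is 1.48 Å long (0.88). At 99% of that stretch the path is not yet at its end: the energy there lies 4.7 kcal/mol above the minimum at the product end of the path. The whole step comes to a reaction energy of -24.4 kcal/mol in electronic energy between the minima at the two ends of the path at B3LYP-D3(BJ)/def2-SVP in the gas phase.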